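`C[C:6](Cl)=[C:5]=O.CC(C)[CH:3]=[O:8]`

Which bonds have to be made here, C6-C3 and C5-O8, and what becomes of C6-C5 and C3-O8? Look at the reaction as drawn: `C[C:6](Cl)=[C:5]=O.CC(C)[CH:3]=[O:8]>>CC(C)[C@H:3]1[C@@:6](C)(Cl)[C:5](=O)[O:8]1`. The step drawn here, read from left to right, is a [2+2] cycloaddition of a ketene with a carbonyl compound to a beta-lactone.

Take the two molecules in turn. The ketene is `C[C:6](Cl)=[C:5]=O`. Its cumulated double bonds run from C6 through C5 to an oxygen atom that carries no label. You can see that C5 has two neighbours, C6 and that oxygen. And what sits on C6? A methyl group and a chlorine atom, with no hydrogen. The partner is the aldehyde `CC(C)[CH:3]=[O:8]`. What does C3 carry? It has one hydrogen atom and an isopropyl group, and it is double-bonded to O8, which has no other neighbour.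

Now walk through the changes, atom by atom. C6 gains a new bond to C3: C6-C3 forms. O8 gains a new bond to C5: C5-O8 forms. That makes two new bonds, and what happens to the old ones? C6-C5 drops to a single bond, and C3-O8 drops to a single bond. Does anything break outright? Nothing does: you still find C6 bonded to C5 and C3 bonded to O8 in the product. The double bond from C5 to the unlabelled oxygen stays as drawn.

Here is the product you arrive at: `CC(C)[C@H:3]1[C@@:6](C)(Cl)[C:5](=O)[O:8]1`. How large is its ring? The lactone ring is four-membered. Follow it round with your finger: C3 to C6, C6 to C5, C5 to O8, and O8 back to C3. What does each of these atoms bear now? C6 carries the methyl group and the chlorine atom beside its two ring neighbours, C3 and C5. C3 keeps its hydrogen atom and its isopropyl group beside its ring neighbours, C6 and O8. C5 is the carbonyl carbon of the lactone, and O8 is the ring oxygen. So the carbon with the isopropyl group is bonded directly to the carbon with the methyl group and the chlorine atom. Both C3 and C6 are stereocentres, and the drawn product has one definite configuration at each.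

Energies are electronic, at B3LYP-D3(BJ)/def2-SVP in the gas phase, counted from the complex of the two partners; how far a bond has come means the share made of its change in Wiberg bond order between the path's two ends. This step's barrier is 22.8 kcal/mol and its reaction energy -33.4 kcal/mol. The saddle point has C6-C3 at 2.28 Å (bond order 0.27) and C5-O8 at 1.90 Å (bond order 0.34). There the two forming bonds have come 30% of their way on the mean; in its class, 342 steps computed alike, the median is 34% and eight of ten lie between 29% and 41%: this step lies at the lower edge of that span, within a point of its end. Up to a reaction energy of -30.7 kcal/mol, their median, these steps make up the more downhill half, with saddle points at a median of 32%; the other half at 36%: 4 points apart, the more downhill half the less far along, but step by step the tie is weak (a correlation of +0.33 between reaction energy and progress; under +0.50): in this class the two halves do not part clearly; this step is of the more downhill half. Three classes, computed alike and ordered by their median reaction energies, each with that median and, behind it, the median of how far the bonds have come at its saddle points: a retro-Diels-Alder loss of dinitrogen from the bicyclic adduct of an azine and an alkene, 196 steps: -35.2 kcal/mol, 39%; this step's class, 342 steps: -30.7 kcal/mol, 34%; a loss of dihydrogen from a five-membered ring (a 1,4-elimination across the ring), 128 steps: +10.1 kcal/mol, 47%. Within 7 points of the median of this step's class: there lie eight of ten or more of its steps, and so much a next step of the class has to allow for.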